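`C[C:4](C)=[S+:5][O-:1].C[C:9]#[C:7]c1ccccc1`

The ring of five atoms in which the bonds change, C4, S5, O1, C7 and C9, is assembled from two molecules: `C[C:4](C)=[S+:5][O-:1].C[C:9]#[C:7]c1ccccc1>>C[C:4]1(C)[S:5][O:1][C:7](c2ccccc2)=[C:9]1C`. The step drawn here, read from left to right, is a 1,3-dipolar cycloaddition of a sulfine (a thiocarbonyl oxide) to an alkyne. In the sulfine `C[C:4](C)=[S+:5][O-:1]`, C4 carries two methyl groups and a double bond to S5; S5 bears a formal positive charge and O1, the terminal atom, a formal negative one. In the alkyne `C[C:9]#[C:7]c1ccccc1`, C9 carries a methyl group, C7 carries a phenyl group, and a triple bond joins the two carbons. Two bonds form, C4-C9 and O1-C7, so a ring closes. Reading around that ring in the drawn product, S5 is bound to C4 and to O1, O1 to C7, C7 to C9, and C9 back to C4. C4-S5 drops to a single bond, and C9-C7 drops to a double bond. C4 keeps both methyl groups and now has four single bonds, while C7 and C9 keep their phenyl and methyl groups. The formal charges on S5 and O1 are gone from the drawing.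

Several matters remain open, and all of them concern the path between these structures. The conventions come first. The level is B3LYP-D3(BJ)/def2-SVP in the gas phase and the energies are given in electronic energy, unless something else is named; a barrier is counted from the complex of the two partners. The bond orders are of Wiberg's kind, in the IAO basis.

Where does the transition state lie along the path? Judged by how far the bond changes have come, the transition state is early. The atoms to look at there are C4 and C9 on one side of the ring, O1 and C7 on the other. 35% into the stretch of the path in which the bonds change, the electronic energy at B3LYP-D3(BJ)/def2-SVP in the gas phase stands at 26.1 kcal/mol above the complex of the two partners; C4-C9 is 2.16 Å long (bond order 0.38), O1-C7 is 2.31 Å long (0.23). How high is the climb? The step has a 26.1 kcal/mol barrier in electronic energy above the complex of the two partners at B3LYP-D3(BJ)/def2-SVP in the gas phase. Beside it stands a 32.9 kcal/mol barrier in electronic energy above the complex of the two partners at ωB97M-V/def2-TZVP//B3LYP-D3(BJ)/def2-SVP in the gas phase. The path runs in one stage.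

Which of the two new bonds has come further at the transition state? At the transition state, C4-C9 is further along than O1-C7. Do C4-C9 and O1-C7 change together, or one after the other? Along the path O1-C7 lags behind C4-C9. At what points do the two bonds each reach the middle of their change? C4-C9 reaches half of its change at 41% of the stretch of the path in which the bonds change, and O1-C7 reaches half of its change at 62% of that stretch.

Then C4-C9 and O1-C7 come up once more. 77% into the stretch of the path in which the bonds change, the electronic energy at B3LYP-D3(BJ)/def2-SVP in the gas phase stands at 1.3 kcal/mol below the complex of the two partners; C4-C9 is 1.63 Å long (bond order 0.90), O1-C7 is 1.82 Å long (0.71). At 77% of that stretch the path is not yet at its end: the energy there lies 43.6 kcal/mol above the minimum at the product end of the path. The calculation gives a reaction energy of -44.9 kcal/mol in electronic energy between the minima at the two ends of the path at B3LYP-D3(BJ)/def2-SVP in the gas phase. A basis as small as def2-SVP describes oxidised sulfur poorly. This step's reaction energy is better taken from ωB97M-V/def2-TZVP, which on the same geometries gives -38.8 kcal/mol.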